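How evenly does the transition state of this step share out its two new ring bonds, and how high is the barrier in front of it? The step is drawn as `c1ccc([N-:2][N+:4]#[CH:9])cc1.FC(F)(F)[N:8]=[CH2:7]>>FC(F)(F)[N:8]1[CH:9]=[N:4][N:2](c2ccccc2)[CH2:7]1`. The step drawn here, read from left to right, is a 1,3-dipolar cycloaddition of a nitrile imine to an imine. Partner A is `[CH:9]#[N+:4][N-:2]c1ccccc1`, which bears N2, N4 and C9, and partner B is `[CH2:7]=[N:8]C(F)(F)F`, which bears C7 and N8.

In partner A, C9 carries a single hydrogen and is drawn with a triple bond to N4, the atom with the positive formal charge; N2 holds the negative formal charge and the phenyl ring. In partner B, the methylene carbon C7 is double-bonded to N8, and N8 bears the trifluoromethyl group. Two bonds form, C9-N8 and N2-C7, and they close a five-membered ring of N2, N4, C9, N8 and C7. On the product side C9-N4 is drawn as a double bond, and N8-C7 drops to a single bond. The phenyl ring stays on N2 and the trifluoromethyl group on N8, and both of these atoms take up a new bond. Three questions stand open. How far has each new bond come at the transition state? Which partner gives up electrons? What does it cost to bend each partner into shape?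

The reacting atoms form a ring of five atoms at the saddle point, and the calculation finds lengths of 2.24 Å for C9-N8 and 2.26 Å for N2-C7 at the transition state. The path ends with a C9-N8 distance of 1.41 Å at the product end of the path and an N2-C7 distance of 1.46 Å. For the extent of bonding, the charges are IAO charges and the bond orders are of Wiberg's kind, in the IAO basis, at B3LYP-D3(BJ)/def2-SVP. The bond order of C9-N8 at the transition state, 0.23, and that of N2-C7, 0.26, are about the same. C9-N8 has covered 21% of the way to its product bond order at the transition state, and N2-C7 has covered 25% of the way to its product bond order. N2-C7 and C9-N8 are about equally far along at the transition state, and the optimised structure has a synchronicity of 0.93 at the transition state. The bonds carried over from the partners stand at a bond order of 2.19 for C9-N4 at the transition state, a bond order of 1.64 for N8-C7 and a bond order of 1.38 for N4-N2. Where between the two ends does this point lie? On average the two forming bonds stand at 23% of their change in bond order, and the transition state is early. The path has a single stage.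

On the question of electron flow, partner A has given up 0.11 e of charge at the transition state, and partner B has taken up 0.11 e of charge at the transition state. For the frontier orbitals, the gap from the HOMO of partner B to the LUMO of partner A at B3LYP-D3(BJ)/def2-SVP, 6.9 eV, is larger than the gap from the HOMO of partner A to the LUMO of partner B at B3LYP-D3(BJ)/def2-SVP, 4.2 eV.

Now the energies. Unless something else is named, an energy here is a free energy (low modes after Grimme, 1 M) at PBE0-D3(BJ)/def2-TZVP on geometries from B3LYP-D3(BJ)/def2-SVP in the gas phase, and a barrier is counted from the complex of the two partners. For the bending of the partners, the electronic distortion energy of partner B at B3LYP-D3(BJ)/def2-SVP in the gas phase, 3.8 kcal/mol, is smaller than that of partner A, 11.6 kcal/mol. Set against this cost stands an electronic interaction energy of -16.5 kcal/mol between the two distorted partners at the transition state at B3LYP-D3(BJ)/def2-SVP in the gas phase. How high is the passage itself? The climb comes out as a 6.9 kcal/mol barrier in free energy (low modes after Grimme, 1 M) above the complex of the two partners at PBE0-D3(BJ)/def2-TZVP//B3LYP-D3(BJ)/def2-SVP in the gas phase. The calculation closes the step with a -54.7 kcal/mol reaction energy in free energy (low modes after Grimme, 1 M) between the minima at the two ends of the path at PBE0-D3(BJ)/def2-TZVP//B3LYP-D3(BJ)/def2-SVP in the gas phase.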